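`[CH2:5]=[CH:1][CH:8]=[O:4].C1CO[CH:3]=[CH:9]C1`

Let us look at the bonds before any energy. Two bonds are new: C5-C3 forms and O4-C9 forms. Inside `[CH2:5]=[CH:1][CH:8]=[O:4]` the double bond C5-C1 drops to a single bond, C8-O4 drops to a single bond, and the bond between them, C1-C8, rises to a double bond. In the partner `C1CO[CH:3]=[CH:9]C1` the bond C3-C9 drops to a single bond. You can check all of this on the product `C1CO[C@H:3]2[CH2:5][CH:1]=[CH:8][O:4][C@H:9]2C1`. At the transition state the reacting atoms form a ring of six atoms, and the approach is exo.

Now, how high is the barrier? And what do you mean when you say "the barrier"? You need a convention, and ours is this: unless something else is named, an energy here is an electronic energy at ωB97M-V/def2-TZVP on geometries from B3LYP-D3(BJ)/def2-SVP in the gas phase, and a barrier is counted from the separated molecules. For this saddle point the calculation gives a barrier of 29.4 kcal/mol in electronic energy above the separated molecules at ωB97M-V/def2-TZVP//B3LYP-D3(BJ)/def2-SVP in the gas phase.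

What happens when you change the kind of energy? Start with the vibrations at rest: going from electronic energy to electronic energy with zero-point energy at B3LYP-D3(BJ)/def2-SVP in the gas phase raises the barrier, counted from the separated molecules, by 1.7 kcal/mol. Next, the thermal part: going from electronic energy to enthalpy at B3LYP-D3(BJ)/def2-SVP in the gas phase moves the barrier, counted from the separated molecules, by 0.8 kcal/mol, which counts as about the same. Then comes the step that you will notice: going from electronic energy to free energy (harmonic, 1 atm) at B3LYP-D3(BJ)/def2-SVP in the gas phase raises the barrier, counted from the separated molecules, by 14.7 kcal/mol. On the level of our convention this leaves you with a barrier of 44.0 kcal/mol in free energy (harmonic, 1 atm) above the separated molecules at ωB97M-V/def2-TZVP//B3LYP-D3(BJ)/def2-SVP in the gas phase.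

What is the treatment of low modes after Grimme? Each vibration receives an entropy lying between that of a harmonic oscillator and that of a free rotor, the softer the vibration the closer to the rotor, while zero-point energy and enthalpy stay harmonic. With it you obtain a barrier of 44.3 kcal/mol in free energy (low modes after Grimme, 1 atm) above the separated molecules at ωB97M-V/def2-TZVP//B3LYP-D3(BJ)/def2-SVP in the gas phase. And the standard state? Changing it yields a barrier of 42.4 kcal/mol in free energy (low modes after Grimme, 1 M) above the separated molecules at ωB97M-V/def2-TZVP//B3LYP-D3(BJ)/def2-SVP in the gas phase.

Now keep the geometries and change the level of theory. Side by side, on the geometries optimised at B3LYP-D3(BJ)/def2-SVP, the saddle point's and those of the minima on both sides, the barrier in electronic energy above the separated molecules in the gas phase comes to 22.3 kcal/mol at B3LYP-D3(BJ)/def2-SVP, 20.2 kcal/mol at PBE0-D3(BJ)/def2-SVP, 23.6 kcal/mol at PBE0-D3(BJ)/def2-TZVP, 30.3 kcal/mol at ωB97X-D/def2-TZVP and 29.4 kcal/mol at ωB97M-V/def2-TZVP. Against the level of the geometry itself, in electronic energy in the gas phase, the change from B3LYP-D3(BJ)/def2-SVP to PBE0-D3(BJ)/def2-SVP//B3LYP-D3(BJ)/def2-SVP lowers the barrier, counted from the separated molecules, by 2.1 kcal/mol. With the other basis, in electronic energy in the gas phase, the change from B3LYP-D3(BJ)/def2-SVP to PBE0-D3(BJ)/def2-TZVP//B3LYP-D3(BJ)/def2-SVP raises the barrier, counted from the separated molecules, by 1.3 kcal/mol. For the third functional, in electronic energy in the gas phase, the change from B3LYP-D3(BJ)/def2-SVP to ωB97X-D/def2-TZVP//B3LYP-D3(BJ)/def2-SVP raises the barrier, counted from the separated molecules, by 7.9 kcal/mol.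

What does a surrounding medium do? For the first model, going from the gas phase to the SMD (solvation model based on density) continuum model of toluene at B3LYP-D3(BJ)/def2-SVP, in electronic energy, moves the barrier, counted from the separated molecules, by 1.0 kcal/mol, which counts as about the same. For the second, going from the gas phase to the SMD (solvation model based on density) continuum model of acetonitrile at B3LYP-D3(BJ)/def2-SVP, in electronic energy, raises the barrier, counted from the separated molecules, by 1.2 kcal/mol.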